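The methyl member: `CC(C)[C:7]#[N+:8][O-:2].C/[CH:4]=[CH:5]/C>>CC(C)[C:7]1=[N:8][O:2][C@H:5](C)[C@H:4]1C`. The formyl member: `CC(C)[C:7]#[N+:8][O-:2].C/[CH:5]=[CH:4]/C=O>>CC(C)[C:7]1=[N:8][O:2][C@@H:5](C)[C@@H:4]1C=O`. Read from left to right, both reactions drawn here are of one class: each is a 1,3-dipolar cycloaddition of a nitrile oxide to an alkene.

In both reactions the first partner is the same nitrile oxide. C7 carries an isopropyl group and has a triple bond to N8; N8 bears the positive charge and is bonded to O2, which bears the negative charge. The second partner is a trans alkene in both, with a C4-C5 double bond and a methyl group on C5.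

Bond changes, same for both: C7-C4 and O2-C5 form. Nothing breaks as drawn. The C4-C5 double bond drops to a single bond, and the C7-N8 triple bond becomes a double bond.

The one thing that differs is the group on C4: a methyl group in the methyl member, a formyl group in the formyl member. It sits directly on a reacting atom. C4 is one end of the new C7-C4 bond.

Each product is an isoxazoline, a neutral five-membered ring running C7, N8, O2, C5, C4, with stereocentres at C4 and C5. The varied group stays on C4 in the ring.

The geometries come from B3LYP-D3(BJ)/def2-SVP for both levels; both members' barriers are counted from the separated molecules; a gap is called only where it is larger than 1.0 kcal/mol; electronic energy and the gas phase hold for every barrier here. The methyl member comes to a barrier of 10.0 kcal/mol at B3LYP-D3(BJ)/def2-SVP, the formyl member to one of 4.6 kcal/mol; between the two lies a gap of 5.4 kcal/mol, the formyl member being the lower. At B3LYP-D3(BJ)/def2-TZVP the barrier is 12.7 kcal/mol for the methyl member and 8.0 kcal/mol for the formyl member; between the two lies a gap of 4.7 kcal/mol, the formyl member being the lower. The change from B3LYP-D3(BJ)/def2-SVP to B3LYP-D3(BJ)/def2-TZVP moves the methyl member's barrier by +2.7 kcal/mol and the formyl member's by +3.4 kcal/mol; with its sign, as the formyl member's barrier less the methyl member's, the gap reads -5.4 kcal/mol and then -4.7 kcal/mol: a move of 0.7 kcal/mol. Over 781 counted pairs, made of 884 reactions of this class, the median size of a barrier's move is 2.8 kcal/mol, that of a gap's move 0.3 kcal/mol; 0.7 kcal/mol or less holds for eight of ten gaps; counted over the 445 pairs whose gap is called at B3LYP-D3(BJ)/def2-SVP: the same order at B3LYP-D3(BJ)/def2-TZVP in 378, the other order in none, too close to call in 67; the count holds this pair too. When a further pair of the class is taken up, carry the gap over from B3LYP-D3(BJ)/def2-SVP to B3LYP-D3(BJ)/def2-TZVP unchanged and allow 0.7 kcal/mol, which covers eight cases of ten; a single barrier is another matter: its median move, 2.8 kcal/mol, is at least twice the gap's, 0.3 kcal/mol; the 0.7 kcal/mol comes from the spread of the gaps' moves and holds nothing of the error of either level. This pair's gap moves by 0.7 kcal/mol, within the 0.7 kcal/mol that eight of ten keep; and the order stands: the lower barrier is the formyl member's at B3LYP-D3(BJ)/def2-SVP and at B3LYP-D3(BJ)/def2-TZVP.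

How often such an estimate holds was counted on some computed cases of the class; for further cases it may hold less often.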